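`[H]/[N:2]=[N:9]/C.O[C:8](O)=[O:7]`

Four atoms make up the ring at the saddle point of this step: N2, N9, O7 and C8. I read them off the structures. One reactant is `[H]/[N:2]=[N:9]/C`. Its N2 carries a hydrogen, its N9 carries the methyl group, and the two nitrogens share a double bond. The other reactant is `[O:7]=[C:8](O)O`. Its C8 carries two hydroxyl groups and a double bond to O7. The product is `CN1NC(O)(O)O1`.

I compare the connections atom by atom. N2-C8 forms. N9-O7 forms. C8-O7 drops to a single bond. N9-N2 drops to a single bond. That makes two new bonds, and I commit to that count. Both hydroxyl groups stay on C8. The methyl group stays on N9. The hydrogen stays on N2.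

Now the geometry. The saddle point and the minima on both sides were optimised at B3LYP-D3(BJ)/def2-SVP, in gas phase. Every other level is a single point on those geometries. That leaves me with open questions. How high is the barrier at this saddle point? How far does the number differ from level to level? Which way does each level shift it?

I need a convention before I write any energy. Unless something else is named, an energy here is an electronic energy at B3LYP-D3(BJ)/def2-SVP in the gas phase, and a barrier is counted from the separated molecules.

I begin with the shifts and hold the barriers back. I take the three other levels one at a time. In the calculation, set against B3LYP-D3(BJ)/def2-SVP, B3LYP/def2-SVP//B3LYP-D3(BJ)/def2-SVP raises the barrier, counted from the separated molecules, by 4.3 kcal/mol, both in electronic energy in the gas phase.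

I note that and turn to the next level. Set against B3LYP-D3(BJ)/def2-SVP, M06-2X/def2-TZVP//B3LYP-D3(BJ)/def2-SVP raises the barrier, counted from the separated molecules, by 7.3 kcal/mol, both in electronic energy in the gas phase.

One level remains. Computed as a single point, set against B3LYP-D3(BJ)/def2-SVP, ωB97M-V/def2-TZVP//B3LYP-D3(BJ)/def2-SVP raises the barrier, counted from the separated molecules, by 4.5 kcal/mol, both in electronic energy in the gas phase.

That settles the shifts. Now I write down the barriers themselves, in the same order of levels, with the geometry's own level at the head. For this saddle point, the barrier in electronic energy above the separated molecules in the gas phase, always with the saddle point and the minima on both sides as optimised at B3LYP-D3(BJ)/def2-SVP, comes to 67.4 kcal/mol at B3LYP-D3(BJ)/def2-SVP, 71.7 kcal/mol at B3LYP/def2-SVP, 74.6 kcal/mol at M06-2X/def2-TZVP and 71.9 kcal/mol at ωB97M-V/def2-TZVP.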